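`CO[C@H:5]1[C:2](=O)[CH:6]=[C:3]1OC(C)(C)C`

Groups as drawn: C5 carries a methoxy group and one hydrogen, C3 carries a tert-butoxy group, C2 is the carbonyl carbon, and C6 carries one hydrogen: `CO[C@H:5]1[C:2](=O)[CH:6]=[C:3]1OC(C)(C)C>>CO/[CH:5]=[C:3](\OC(C)(C)C)[CH:6]=[C:2]=O`.

As drawn, from left to right, this step is an electrocyclic ring opening of a cyclobutenone to a vinylketene.

The ring of the reactant has four members, all of them carbon. Going round it, C5 is bonded to C2, C2 to C6, C6 to C3, and C3 back to C5. C6-C3 is the ring's double bond, with the tert-butoxy group on one of its ends and a hydrogen on the other. The carbonyl carbon C2 has C5 on one side and C6 on the other. C5 is the one stereocentre of the reactant, and it stands between the carbonyl carbon and the carbon with the tert-butoxy group, which puts the two ether oxygens on neighbouring ring atoms.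

Now the changes. C2-C5 breaks, and that opens the ring. Three bonds change order as drawn: C3-C5 rises to a double bond, C6-C3 drops to a single bond, and C2-C6 rises to a double bond. The product is an open chain. C5 now bears the methoxy group, its hydrogen and the new double bond to C3, and it has stopped being a stereocentre. C3 bears the tert-butoxy group and a single bond to C6. C2 stands at the end of the chain, with double bonds to C6 and to its oxygen.

Barriers from the reactant at its lowest located minimum, in electronic energy, in the gas phase, on geometries optimised at B3LYP-D3(BJ)/def2-SVP.

From B3LYP/def2-SVP to B3LYP-D3(BJ)/def2-SVP this step's barrier goes from 24.5 kcal/mol to 23.5 kcal/mol: by -1.0 kcal/mol.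

That move has a median of -0.5 kcal/mol in its class (578 steps computed alike) and runs from -1.3 kcal/mol to +0.1 kcal/mol in eight of ten: this step lies inside that span.

The class's median move, -0.5 kcal/mol, is small: what counts on a next step of this class computed alike is the allowance: the barrier at B3LYP/def2-SVP with the median added came within 0.8 kcal/mol of the barrier at B3LYP-D3(BJ)/def2-SVP in eight of ten or more of these steps.

On this step itself 24.5 kcal/mol with the median added gives 24.0 kcal/mol, 0.5 kcal/mol from the 23.5 kcal/mol at B3LYP-D3(BJ)/def2-SVP: within that allowance.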